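A: How far does the barrier of this step differ from one level of theory to the next?

B: Let us read the step off its structures first: `[CH2:9]=[N+:8]=[N-:7].C[C:1]#[C:3]c1ccc(Cl)cc1>>C[C:1]1=[C:3](c2ccc(Cl)cc2)[CH2:9][N:8]=[N:7]1`. On the alkyne, C1 carries a methyl group and C3 carries a para-chlorophenyl ring. In the diazo molecule, C9 is a methylene end bonded to N8, and N7 is the terminal nitrogen; as drawn, N8 bears the positive formal charge and N7 the negative one. Comparing the two sides, two bonds form, C9-C3 and N7-C1. The methylene carbon ends up joined to the ring-bearing carbon, and the terminal nitrogen ends up joined to the methyl-bearing carbon. C9-N8 drops to a single bond. C3-C1 goes from a triple bond to a double bond as drawn. As drawn, from left to right, this step is a 1,3-dipolar cycloaddition of a diazo compound to an alkyne.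

The calculation locates a saddle point for this step, and there the reacting atoms form a ring of five atoms. That saddle point and the minima on both sides were optimised at B3LYP-D3(BJ)/def2-SVP in the gas phase. Every other level here is a single point on those geometries. The setting, unless another is named: electronic energy, B3LYP-D3(BJ)/def2-SVP, the gas phase, with a barrier measured from the separated molecules. Two questions are now open. Which way does the barrier shift at each of the other levels, and by how much? And what height does each level give for this one saddle point?

Take the shifts first. Start with the level that shares its basis set: going from B3LYP-D3(BJ)/def2-SVP to B3LYP/def2-SVP//B3LYP-D3(BJ)/def2-SVP, in electronic energy in the gas phase, raises the barrier, counted from the separated molecules, by 6.4 kcal/mol. Two levels remain, and they have a basis set of their own in common. For the first of them, going from B3LYP-D3(BJ)/def2-SVP to M06-2X/6-311+G(d,p)//B3LYP-D3(BJ)/def2-SVP, in electronic energy in the gas phase, raises the barrier, counted from the separated molecules, by 2.6 kcal/mol. For the second, going from B3LYP-D3(BJ)/def2-SVP to ωB97X-D/6-311+G(d,p)//B3LYP-D3(BJ)/def2-SVP, in electronic energy in the gas phase, raises the barrier, counted from the separated molecules, by 3.3 kcal/mol.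

Now the heights themselves, in the same order of levels. In the calculation, on the geometries optimised at B3LYP-D3(BJ)/def2-SVP, the saddle point's and those of the minima on both sides, the barrier in electronic energy above the separated molecules in the gas phase comes to 16.2 kcal/mol at B3LYP-D3(BJ)/def2-SVP, 22.6 kcal/mol at B3LYP/def2-SVP, 18.8 kcal/mol at M06-2X/6-311+G(d,p) and 19.5 kcal/mol at ωB97X-D/6-311+G(d,p).

One more quantity belongs beside the barriers: the energy between the two sides of the drawn step. The geometry's own level gives a reaction energy of -53.0 kcal/mol between the separate, relaxed molecules of the two sides, in electronic energy at B3LYP-D3(BJ)/def2-SVP in the gas phase. Next comes a reaction energy of -45.8 kcal/mol between the separate, relaxed molecules of the two sides, in electronic energy at B3LYP/def2-SVP//B3LYP-D3(BJ)/def2-SVP in the gas phase. Then comes a reaction energy of -53.0 kcal/mol between the separate, relaxed molecules of the two sides, in electronic energy at M06-2X/6-311+G(d,p)//B3LYP-D3(BJ)/def2-SVP in the gas phase. The remaining level brings a reaction energy of -56.2 kcal/mol between the separate, relaxed molecules of the two sides, in electronic energy at ωB97X-D/6-311+G(d,p)//B3LYP-D3(BJ)/def2-SVP in the gas phase.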